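In `COC(=O)CC[CH:7]=[O+:5][BH-:9](C)C>>COC(=O)CC[CH2:7][O:5][B:9](C)C`, the bond H9-C7 has to be made and the bond B9-H9 has to be broken. The step drawn here, read from left to right, is a hydride shift from boron to carbon in the Lewis adduct of a borane and a carbonyl compound. The reactant `COC(=O)CC[CH:7]=[O+:5][BH-:9](C)C` is an open chain with no ring anywhere in it. One end of the chain is a methyl ester: a carbonyl carbon that bears a methoxy group. From that carbonyl carbon, two methylene groups lead to C7, the carbon of the second carbonyl group, which is the one attached to boron. C7 bears one hydrogen and the chain, and it is doubly bonded to O5. O5 carries a formal positive charge and has B9 as its other neighbour. B9 carries a formal negative charge and has four substituents: O5, two methyl groups and the hydrogen H9. The two opposite formal charges stand on adjacent atoms, and the species as a whole is neutral. C7 and B9 are both attached to O5, and H9 changes partner between these two atoms. The bonds of the ester group and the bonds from B9 to its two methyl groups stay as drawn on both sides of the reaction. In the product `COC(=O)CC[CH2:7][O:5][B:9](C)C`, H9-C7 is the new bond and C7-O5 drops to a single bond, which makes C7 a methylene carbon bearing two hydrogens. B9-H9 is lost, B9 bears three substituents, O5 and two methyl groups, and the formal charges on O5 and B9 are gone. B9-O5 is drawn as a single bond in both structures. Geometries from B3LYP-D3(BJ)/def2-SVP; on them electronic energies in the gas phase, barriers from the reactant at its lowest located minimum. From B3LYP-D3(BJ)/def2-SVP to B3LYP-D3(BJ)/def2-TZVP this step's barrier goes from 12.7 kcal/mol to 12.7 kcal/mol: by 0.0 kcal/mol. For that change the class's median is -0.8 kcal/mol over 151 steps computed alike; eight of ten lie between -1.3 kcal/mol and -0.3 kcal/mol; this step lies over the upper end of that span. The barrier at B3LYP-D3(BJ)/def2-SVP with the class's median added came within 0.5 kcal/mol of the barrier at B3LYP-D3(BJ)/def2-TZVP in eight of ten or more of these steps: allow for as much on a next step of the class. This step's own sum, 11.9 kcal/mol, misses its barrier at B3LYP-D3(BJ)/def2-TZVP by 0.8 kcal/mol: more than the allowance; with nothing added the two barriers lie 0.0 kcal/mol apart; this step is itself among the 151 steps counted.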